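Which bonds have to be made and broken in `C[C:8](/[CH:4]=[C:2](/C1CC1)[CH:9]=[CH2:3])=[C:6]=O>>C[C:8]1=[CH:4][C:2](C2CC2)=[CH:9][CH2:3][C:6]1=O`? The step drawn here, read from left to right, is a six-electron ring closure of a dienylketene to a cyclohexa-2,4-dienone.

What does the reactant offer at the two ends of the new bond? The open-chain ketene `[CH2:3]=[CH:9]/[C:2](=[CH:4]\[C:8](C)=[C:6]=O)C1CC1` has C6 at one end, double-bonded to its oxygen and to C8, and the methylene carbon C3 of a vinyl group at the other. Along the chain between them, C8 bears a methyl group, C4 bears a hydrogen, and C2 bears a cyclopropyl group and the vinyl carbon C9.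

Which bonds change? C6-C3 forms. C6-C8, C4-C2 and C9-C3 each drop to a single bond. C8-C4 and C2-C9 each rise to a double bond.

What is new in the product? The dienone `C[C:8]1=[CH:4][C:2](C2CC2)=[CH:9][CH2:3][C:6]1=O` contains a six-membered carbon ring. C6 is now a ketone carbon bonded to C8 and C3, and C3 is a ring methylene group.

Gas phase, electronic energies, barriers from the reactant at its lowest located minimum; the geometries come from B3LYP-D3(BJ)/def2-SVP. From B3LYP-D3(BJ)/def2-SVP to ωB97M-V/def2-TZVP this step's barrier goes from 10.1 kcal/mol to 13.5 kcal/mol: by +3.4 kcal/mol. Eight of ten of the 115 steps of its class computed alike show a move between +2.0 kcal/mol and +3.5 kcal/mol, with a median of +2.8 kcal/mol: this step lies inside that span. Take the barrier at B3LYP-D3(BJ)/def2-SVP of a next step computed alike and add the median of its class; the barrier at ωB97M-V/def2-TZVP should lie within 0.8 kcal/mol of that: eight of ten or more of the counted steps lay inside. This step's own barriers, 10.1 kcal/mol at B3LYP-D3(BJ)/def2-SVP and 13.5 kcal/mol at ωB97M-V/def2-TZVP, differ by 3.4 kcal/mol; with the median added the sum reads 12.9 kcal/mol and misses by 0.6 kcal/mol: within the allowance. This step is not among the 115 steps counted.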